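A blind forecast of this step had the drawn structures to work from, along with the bonds that change, the level and the medium; the numbers of the calculation lay outside its view. The step is drawn as `N#Cc1ccc([C@@H:3]2[CH:2]=[CH:4][CH2:8][S@:6](=O)[O:1]2)cc1>>N#Cc1ccc(/[CH:3]=[CH:2]\[CH:4]=[CH2:8])cc1.O=[S:6]=[O:1]`. The step drawn here, read from left to right, is a retro-hetero-Diels-Alder loss of sulfur dioxide from a sultine to a diene. The reactant holds a six-membered ring that runs from C3 through C2, C4, C8, S6 and O1 back to C3. C3 carries a hydrogen and the cyanophenyl ring, C2 and C4 share the ring's double bond and carry one hydrogen each, and C8 is a methylene group joined to sulfur. S6 bears one further oxygen outside the ring and is bound to O1 by a single bond. Each ring atom takes part in a bond that changes. C8-S6 breaks, and C3-O1 breaks. C8-C4 rises to a double bond, C2-C3 rises to a double bond as well, and C4-C2 drops to a single bond. O1-S6 rises to a double bond, so S6 leaves with both oxygens as sulfur dioxide, and the four carbons C3, C2, C4 and C8 remain as an open diene chain. In the products, the cyanophenyl ring is the only ring left.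

The forecaster reasoned that the cyanophenyl ring on C3 would delocalize the character developing at that carbon as the carbon-oxygen bond lengthened. It reasoned that the ring and its cyano group should lower the cost of loosening that bond, and it thought this would ease the barrier. The forecaster expected the carbon-sulfur distance to be the longer of the two, because a carbon-sulfur bond should be intrinsically longer than a carbon-oxygen bond. The forecaster judged that both bonds would be substantially stretched but incompletely broken at the transition state, and it concluded that this point should sit near the middle of the path.

The calculation takes these questions in turn, beginning with the height of the climb. What follows is electronic energy at ωB97M-V/def2-TZVP on geometries from B3LYP-D3(BJ)/def2-SVP in the gas phase wherever nothing else is named, with each barrier counted from the reactant at its lowest located minimum. For the loss of sulfur dioxide from the sultine, the calculation gives a 27.7 kcal/mol barrier in electronic energy above the reactant at its lowest located minimum at ωB97M-V/def2-TZVP//B3LYP-D3(BJ)/def2-SVP in the gas phase. The blind forecast of 24.0 kcal/mol for the barrier in electronic energy above the reactant at its lowest located minimum at ωB97M-V/def2-TZVP//B3LYP-D3(BJ)/def2-SVP in the gas phase came out 3.7 kcal/mol too low. Next comes a 7.5 kcal/mol reaction energy in electronic energy between the separate, relaxed molecules of the two sides at ωB97M-V/def2-TZVP//B3LYP-D3(BJ)/def2-SVP in the gas phase, with the diene and sulfur dioxide on the product side.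

The structure at the top of the climb is a saddle point with a single imaginary frequency of 376i cm-1. The path runs in one stage. At the transition state the reacting atoms form a ring of six atoms, and the arrangement is exo. At the sulfur end, the path opens with C8-S6 at 1.89 Å at the reactant end of the path and arrives at C8-S6 at 2.27 Å at the transition state. The forecast of 2.45 Å for C8-S6 came out 0.18 Å too long. On the oxygen side, the path runs from C3-O1 at 1.45 Å at the reactant end of the path to C3-O1 at 1.98 Å at the transition state. The forecast of 2.25 Å for C3-O1 came out 0.27 Å too long.

Charges and bond orders come next. The charges are IAO charges and the bond orders are of Wiberg's kind, in the IAO basis, at B3LYP-D3(BJ)/def2-SVP. O1 carries a charge of -0.57 e on O1 at the reactant end of the path, beside a charge of -0.69 e on O1 at the transition state. S6 has a charge of 1.24 e on S6 at the reactant end of the path, beside a charge of 1.26 e on S6 at the transition state. At C8 the calculation records a charge of -0.41 e on C8 at the reactant end of the path, beside a charge of -0.35 e on C8 at the transition state. Within the carbon chain, the saddle point shows a bond order of 1.37 for C8-C4, a bond order of 1.49 for C4-C2 and a bond order of 1.33 for C2-C3. On the way to sulfur dioxide, the sulfur-oxygen link in the ring comes with a bond order of 1.09 for O1-S6. For the two bonds that break, the optimised structure has a bond order of 0.44 for C8-S6 and a bond order of 0.38 for C3-O1. In the motion across the saddle point, C8-S6 makes up 32% of the stretching of the two breaking bonds in the imaginary mode, and C3-O1 makes up 68% of the stretching of the two breaking bonds in the imaginary mode.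

The remaining question is where on the path this structure stands. By the bond orders, C8-S6 has covered 49% of the way to its product bond order at the transition state, and C3-O1 has covered 59% of the way to its product bond order. The two breaking bonds have made 54% of their change in bond order on average, with a synchronicity of 0.91 at the transition state. The blind forecast that the transition state would be central holds: this is a central transition state.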